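I look at the drawing first: `CS(=O)(=O)[N:9]=[N+:6]=[N-:2].CS[C:4]#[C:8]C>>CS[c:4]1[n:2][n:6][n:9](S(C)(=O)=O)[c:8]1C`. N9 is the azide nitrogen that carries the sulfonyl group with its methyl. N6 stands in the middle with the positive formal charge. N2 is the free end with the negative formal charge. On the alkyne, C4 bears the methylthio group and C8 bears a methyl group. Two bonds form: N9-C8 and N2-C4. The product holds a ring of five atoms. As drawn, from left to right, this step is a 1,3-dipolar cycloaddition of an azide to an alkyne.

Now the open questions. Which number do I call the barrier of this one saddle point? How far does that number move with the kind of energy, the level and the medium?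

I fix my reference now. The level is ωB97M-V/def2-TZVP//B3LYP-D3(BJ)/def2-SVP in the gas phase, the energies are given in electronic energy and a barrier is counted from the separated molecules, unless something else is named. The calculation gives a 20.5 kcal/mol barrier in electronic energy above the separated molecules at ωB97M-V/def2-TZVP//B3LYP-D3(BJ)/def2-SVP in the gas phase.

I go through the kinds of energy in turn. Zero-point energy comes in next, with a 21.3 kcal/mol barrier in electronic energy with zero-point energy above the separated molecules at ωB97M-V/def2-TZVP//B3LYP-D3(BJ)/def2-SVP in the gas phase. Enthalpy brings a 20.8 kcal/mol barrier in enthalpy above the separated molecules at ωB97M-V/def2-TZVP//B3LYP-D3(BJ)/def2-SVP in the gas phase. Then I reach free energy, and I find a 34.7 kcal/mol barrier in free energy (harmonic, 1 atm) above the separated molecules at ωB97M-V/def2-TZVP//B3LYP-D3(BJ)/def2-SVP in the gas phase. The barrier, counted from the separated molecules, rises by 14.2 kcal/mol when free energy (harmonic, 1 atm) takes the place of electronic energy at B3LYP-D3(BJ)/def2-SVP in the gas phase.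

The low modes are the next choice. The treatment after Grimme gives each vibration an entropy between that of a harmonic oscillator and that of a free rotor, closer to the rotor the softer the vibration, while zero-point energy and enthalpy stay harmonic. That treatment yields a 35.2 kcal/mol barrier in free energy (low modes after Grimme, 1 atm) above the separated molecules at ωB97M-V/def2-TZVP//B3LYP-D3(BJ)/def2-SVP in the gas phase.

The standard state is my last change of kind. The harmonic route now has a 32.8 kcal/mol barrier in free energy (harmonic, 1 M) above the separated molecules at ωB97M-V/def2-TZVP//B3LYP-D3(BJ)/def2-SVP in the gas phase. The Grimme route has a 33.3 kcal/mol barrier in free energy (low modes after Grimme, 1 M) above the separated molecules at ωB97M-V/def2-TZVP//B3LYP-D3(BJ)/def2-SVP in the gas phase.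

Next I keep the geometries and change the level. The barrier in electronic energy above the separated molecules in the gas phase, always with the saddle point and the minima on both sides as optimised at B3LYP-D3(BJ)/def2-SVP, comes to 13.8 kcal/mol at B3LYP-D3(BJ)/def2-SVP, 23.7 kcal/mol at M06-2X/def2-TZVP, 18.9 kcal/mol at ωB97X-D/def2-SVP and 20.5 kcal/mol at ωB97M-V/def2-TZVP. I take the shifts one at a time. Going from B3LYP-D3(BJ)/def2-SVP to M06-2X/def2-TZVP//B3LYP-D3(BJ)/def2-SVP, in electronic energy in the gas phase, raises the barrier, counted from the separated molecules, by 9.9 kcal/mol. For the other functional, going from B3LYP-D3(BJ)/def2-SVP to ωB97X-D/def2-SVP//B3LYP-D3(BJ)/def2-SVP, in electronic energy in the gas phase, raises the barrier, counted from the separated molecules, by 5.1 kcal/mol.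

I add the media last. One solvent, first model: the barrier, counted from the separated molecules, rises by 2.9 kcal/mol on the way from the gas phase into a conductor-like polarizable continuum model of acetonitrile, at B3LYP-D3(BJ)/def2-SVP, in electronic energy. Same solvent, second model: the barrier, counted from the separated molecules, rises by 1.5 kcal/mol on the way from the gas phase into the SMD (solvation model based on density) continuum model of acetonitrile, at B3LYP-D3(BJ)/def2-SVP, in electronic energy. The other solvent, first model: the barrier, counted from the separated molecules, rises by 1.6 kcal/mol on the way from the gas phase into a conductor-like polarizable continuum model of toluene, at B3LYP-D3(BJ)/def2-SVP, in electronic energy. Same solvent, second model: the barrier, counted from the separated molecules, moves by 0.1 kcal/mol on the way from the gas phase into the SMD (solvation model based on density) continuum model of toluene, at B3LYP-D3(BJ)/def2-SVP, in electronic energy: the two values count as about the same.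

Where does the step lead? The path has a -57.9 kcal/mol reaction energy in electronic energy between the minima at the two ends of the path at ωB97M-V/def2-TZVP//B3LYP-D3(BJ)/def2-SVP in the gas phase. It also has a -55.8 kcal/mol reaction energy in electronic energy between the minima at the two ends of the path at B3LYP-D3(BJ)/def2-SVP in the gas phase.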